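`O=[C:1]1[O:6][C@@H:3]2[CH:5]=[CH:9][C@@:8]1(Cl)[CH:7]=[C:4]2c1cccs1>>O=[C:1]=[O:6].Cl[c:8]1[cH:9][cH:5][cH:3][c:4](-c2cccs2)[cH:7]1`

`CO[C@:8]12[CH:9]=[CH:5][C@H:3]([O:6][C:1]1=O)[C:4](c1cccs1)=[CH:7]2>>CO[c:8]1[cH:9][cH:5][cH:3][c:4](-c2cccs2)[cH:7]1.O=[C:1]=[O:6]`

Each of the two reactions drawn here, read from left to right, is a retro-Diels-Alder loss of carbon dioxide from the bicyclic adduct of a 2-pyrone and an alkyne.

The single change in constitution between the two structures is the group on C8: a chlorine atom in the chloro member, and a methoxy group, bound through its oxygen, in the methoxy member. All else in the two drawings is the same, except that the bicyclic skeletons are drawn with opposite handedness, which has no effect on the barriers. Each reactant has a ring of six carbons, C3, C5, C9, C8, C7 and C4, bridged across C3 and C8 by a lactone unit in which C1 carries the carbonyl oxygen and O6 links C1 to C3. The ring holds two carbon-carbon double bonds, C5-C9 and C4-C7, and C4 bears a thiophene ring.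

In both members, C8-C1 and C3-O6 break, and the drawing shows no bond forming between atoms that were unbonded in the reactant. O6-C1 rises to a double bond. C8-C9, C8-C7, C5-C3 and C3-C4, drawn single in the reactant, become bonds of a benzene ring, as do C9-C5 and C7-C4, drawn double.

The varied group therefore sits directly on a reacting atom: C8 is a bridgehead and one end of a breaking bond. The group stays on C8 throughout. The products are carbon dioxide, made up of C1, O6 and the carbonyl oxygen, and a benzene ring with the thiophene ring on C4 and the chloro or methoxy group on C8, with C7 between these two positions.

The barriers are given in electronic energy, all of them at B3LYP-D3(BJ)/def2-SVP; one set of geometries, from the gas phase, serves both media; two barriers that lie 1.0 kcal/mol or less apart count as too close to call; either member's barrier starts from the reactant at its lowest located minimum.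

The chloro member's barrier stands at 15.3 kcal/mol and the methoxy member's at 13.8 kcal/mol in the gas phase: the methoxy member has the lower barrier, by 1.5 kcal/mol.

The barriers in a conductor-like polarizable continuum model of toluene are 15.1 kcal/mol for the chloro member and 13.3 kcal/mol for the methoxy member; the methoxy member's is the lower by 1.8 kcal/mol.

The barriers move by -0.2 kcal/mol for the chloro member and by -0.5 kcal/mol for the methoxy member between the gas phase and the conductor-like model of toluene; the gap between the two, counted as the methoxy member's barrier less the chloro member's, changes from -1.5 kcal/mol to -1.8 kcal/mol, by 0.3 kcal/mol.

Over 329 counted pairs, made of 247 reactions of this class, a barrier's move has a median size of 0.5 kcal/mol, a gap's move one of 0.2 kcal/mol, and eight of ten gaps move by no more than 0.4 kcal/mol; of the 129 pairs whose gap is called in the gas phase, the order in the conductor-like model of toluene is the same in 115, the reverse in none and too close to call in 14; this pair is among those counted.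

Should a further pair of this class come up, take the gap in the gas phase as the estimate of the gap in the conductor-like model of toluene, usually to within 0.4 kcal/mol; against a gap's 0.2 kcal/mol, a barrier's own median move is 0.5 kcal/mol: twice as much or more; these numbers are on the change of medium alone, not on how true the continuum model is.

The gap of this pair moves by 0.3 kcal/mol, which lies within the 0.4 kcal/mol that covers eight cases of ten; and the order stands: the lower barrier is the methoxy member's in the gas phase and in the conductor-like model of toluene.

How often such an estimate holds was counted on some computed cases of the class; for further cases it may hold less often.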